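What can the drawing alone vouch for? The ring of `COC(=O)[C:1]1=[C:8](C)[CH2:2][O:6][C:7](=O)[CH2:9]1` has six atoms: C1, C8, C2, O6, C7 and C9. C1 carries the methyl ester group and C8 carries a methyl group, and these two carbons share the ring's double bond. C2 is a methylene group bonded to C8 and to the ring oxygen O6. O6 is bonded to C7, the carbon of the ring's carbonyl group. C7 is bonded to a second methylene group, C9, and C9 is bonded to C1, the carbon with the ester.

The reaction as drawn is `COC(=O)[C:1]1=[C:8](C)[CH2:2][O:6][C:7](=O)[CH2:9]1>>COC(=O)[C:1]([C:8](C)=[CH2:2])=[CH2:9].O=[C:7]=[O:6]`.

As drawn, from left to right, this step is a retro-hetero-Diels-Alder loss of carbon dioxide from a 3,6-dihydro-2-pyranone to a diene.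

Which bonds have to change? C2-O6 and C9-C7 break. O6-C7 rises to a double bond, and C7 leaves with both oxygens as `O=C=O`. C9-C1 and C8-C2 rise to double bonds, and C1-C8 drops to a single bond, which leaves the diene `C=C(C)C(=C)C(=O)OC`.

The drawing gives the two ends of the step and nothing of the route between them. Does the change run in one stage? Which of the two breaking bonds moves ahead, if either does? Where on the path does the transition state stand, and how high is it?

From the structures, the forecaster reasoned that a stepwise opening would leave a zwitterion or a diradical, so it expected a single stage. The forecaster thought the allylic link C2-O6 would be easier to stretch than C9-C7, which it mistook for an ordinary carbon-carbon bond, though that bond is allylic too. It reasoned that C2-O6 would run ahead along the path, with C9-C7 following. The forecaster judged the barrier from the trade of two single bonds for new pi bonds. It reasoned that a roughly thermoneutral or mildly endothermic step would place the transition state near the middle of the path.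

All of this needs checking against numbers, and the numbers need their terms. Barriers are counted from the minimum at the reactant end of the path; unless something else is named they are given in electronic energy, in the gas phase, at B3LYP-D3(BJ)/def2-SVP. The bond orders are of Wiberg's kind, in the IAO basis and the charges are IAO charges.

How long are the two ring bonds that must break, and where does the energy stand, near the start of the change? 1% into the stretch of the path in which the bonds change, the electronic energy at B3LYP-D3(BJ)/def2-SVP in the gas phase stands at 13.3 kcal/mol above the minimum at the reactant end of the path; C9-C7 is 1.52 Å long (bond order 0.94), C2-O6 is 1.59 Å long (0.86).

Where, then, does the transition state lie? The transition state comes at 53% of the stretch of the path in which the bonds change. The blind forecast that the transition state would be central holds: judged by how far the bond changes have come, the transition state is central.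

What do the same two bonds look like at that saddle point? 53% into the stretch of the path in which the bonds change, the electronic energy at B3LYP-D3(BJ)/def2-SVP in the gas phase stands at 44.8 kcal/mol above the minimum at the reactant end of the path; C9-C7 is 1.77 Å long (bond order 0.60), C2-O6 is 2.20 Å long (0.28). At the transition state, C2-O6 is further along than C9-C7.

How high is the saddle point? The climb comes out as a 44.8 kcal/mol barrier in electronic energy above the minimum at the reactant end of the path at B3LYP-D3(BJ)/def2-SVP in the gas phase. The same structures carry a 50.7 kcal/mol barrier in electronic energy above the minimum at the reactant end of the path at ωB97M-V/def2-TZVP//B3LYP-D3(BJ)/def2-SVP in the gas phase. On the height, the blind forecast of 38.0 kcal/mol for the barrier in electronic energy above the minimum at the reactant end of the path at B3LYP-D3(BJ)/def2-SVP in the gas phase came out 6.8 kcal/mol too low.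

Do the two bonds go together, or one after the other? A count of stages comes ahead of any sequence. The blind forecast that the path would run in one stage holds: the path runs in one stage. Within that stage, each bond can be timed by the moment it reaches the middle of its own change: C2-O6 reaches half of its change at 42% of the stretch of the path in which the bonds change, and C9-C7 reaches half of its change at 60% of that stretch. Concerning the sequence, the blind forecast that C2-O6 would change before C9-C7 along the path holds: along the path C2-O6 changes before C9-C7.

What remains of the two breaking bonds at a point past the saddle? 73% into the stretch of the path in which the bonds change, the electronic energy at B3LYP-D3(BJ)/def2-SVP in the gas phase stands at 38.1 kcal/mol above the minimum at the reactant end of the path; C9-C7 is 2.01 Å long (bond order 0.29), C2-O6 is 2.33 Å long (0.09).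

At 73% of that stretch the path is not yet at its end: the energy there lies 36.3 kcal/mol above the minimum at the product end of the path. The calculation finds a 1.8 kcal/mol reaction energy in electronic energy between the minima at the two ends of the path at B3LYP-D3(BJ)/def2-SVP in the gas phase.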